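`C[Si](C)(C)[C:2]1=[CH:9][CH:6]=[CH:7][S:5][C:3]1(C)C`

A: How do I get from this sulfur ring to a corrected figure for its reaction, and what margin do I keep on a further step?

B: Begin with the groups beside the reacting atoms. C3, the saturated ring carbon, carries two methyl groups, and C2, its neighbour in the ring, carries the trimethylsilyl group. The reaction as drawn is `C[Si](C)(C)[C:2]1=[CH:9][CH:6]=[CH:7][S:5][C:3]1(C)C>>C[Si](C)(C)[C:2](=[C:3](C)C)/[CH:9]=[CH:6]\[CH:7]=[S:5]`. The step drawn here, read from left to right, is a six-electron ring opening of a 2H-thiopyran, in which the bond from sulfur to the saturated ring carbon breaks, to an open-chain thiocarbonyl compound with a cis middle double bond.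

On the left stands the ring compound `C[C:3]1(C)[S:5][CH:7]=[CH:6][CH:9]=[C:2]1[Si](C)(C)C`, a six-membered ring of one sulfur atom and five carbon atoms, drawn with two double bonds in the ring. On the right stands `C[C:3](C)=[C:2](/[CH:9]=[CH:6]\[CH:7]=[S:5])[Si](C)(C)C`, a single open chain. Read along that chain, the atoms run from S5 through C7, C6 and C9 to C2 and C3. Sulfur carries no substituent of its own: on the left it is a ring member between C3 and C7, and on the right it is the terminal atom of the chain. S5-C3 breaks, and no new bond forms between atoms that were apart on the left. C3-C2 rises to a double bond, and C2-C9 drops to a single bond. C9-C6 rises to a double bond, and C6-C7 drops to a single bond. S5-C7 rises to a double bond, the thiocarbonyl group of the product.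

The geometries, the harmonic frequencies and the energies all come from one level, B3LYP-D3(BJ)/def2-SVP in the gas phase; in this class one molecule becomes another; both reaction energies are differences between the reactant and the product, each at its lowest located minimum, product side less reactant side. This step has an electronic reaction energy of 16.6 kcal/mol; with zero-point energy it stands at 15.2 kcal/mol: a correction of -1.4 kcal/mol. Every vibration keeps some energy even at absolute zero, its zero-point energy; the number of molecules stays the same, so no free motion is traded for vibration: the correction comes from vibrations that have grown stiffer or softer. Whatever the class, over 14,077 computed steps in which one molecule becomes another, the largest with 26 non-hydrogen atoms, the corrections have their median at 0.0 kcal/mol; -0.9 kcal/mol to +1.8 kcal/mol holds four in five; for a step whose class is not counted, that gives: the electronic reaction energy as it stands, margin 1.8 kcal/mol. In this class by itself 290 steps are counted: a median correction of -1.0 kcal/mol, with four in five from -1.2 kcal/mol to -0.8 kcal/mol; this step lies under that range. On a further step of the class the estimate of the reaction energy with zero-point energy is its electronic reaction energy less 1.0 kcal/mol, give or take 0.2 kcal/mol, that range's farthest reach from its median; both margins are on the correction between the two kinds of energy, neither on the level's own error. This step by the coarser rule: 16.6 kcal/mol unchanged, against 15.2 kcal/mol from the calculation, a gap of 1.4 kcal/mol, inside that rule's margin of 1.8 kcal/mol. By the class's rule the estimate is 16.6 kcal/mol less 1.0 kcal/mol, or 15.6 kcal/mol: a gap of 0.4 kcal/mol to the computed 15.2 kcal/mol, outside that rule's margin of 0.2 kcal/mol; the nearer estimate is the class's.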